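Let us start with what you can read off the drawing, and nothing else. Here is the reaction: `c1csc([C:6]#[N+:1][O-:8])c1.Cl[CH:9]=[CH2:3]>>Cl[C@@H:9]1[C:6](c2cccs2)=[N:1][O:8][CH2:3]1`. Look at the left-hand partner. C6 carries a thiophene ring and is triply bonded to N1. N1 bears a formal positive charge and sits between C6 and O8, and O8 bears a formal negative charge. So C6 and O8 are the two outer atoms of that chain of three. Now look at the other partner. C9 carries the chlorine and one hydrogen, C3 is the methylene end, and a double bond joins the two.

Read across to the right-hand side. Two bonds form, C6-C9 and O8-C3, so a ring closes through C6, N1, O8, C3 and C9. C9-C3 drops to a single bond, and C6-N1 is drawn as a double bond on that side. N1 and O8 carry no formal charges there. The thiophene ring stays on C6, and the chlorine stays on C9, which is a stereocentre in the product as drawn. C3 remains a methylene group, now joined to O8.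

What kind of step do you have here? As drawn, from left to right, this step is a 1,3-dipolar cycloaddition of a nitrile oxide to an alkene.

You need two conventions from here on. Energies are given in electronic energy at B3LYP-D3(BJ)/def2-SVP in the gas phase and a barrier is counted from the complex of the two partners, unless something else is named. Bond orders are Wiberg bond orders in the IAO basis and charges are IAO charges.

Now follow the path, and keep your eye on the pairs C6-C9 and O8-C3: at 4% of the stretch of the path in which the bonds change, the electronic energy at B3LYP-D3(BJ)/def2-SVP in the gas phase is 9.9 kcal/mol above the complex of the two partners, with C6-C9 at 2.55 Å (bond order 0.06), O8-C3 at 2.51 Å (0.06).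

Where does the transition state lie? The transition state lies at 36% of the stretch of the path in which the bonds change. How high does it stand? The calculation gives a 17.1 kcal/mol barrier in electronic energy above the complex of the two partners at B3LYP-D3(BJ)/def2-SVP in the gas phase. Beside that barrier stands a 19.0 kcal/mol barrier in electronic energy above the complex of the two partners at ωB97M-V/def2-TZVP//B3LYP-D3(BJ)/def2-SVP in the gas phase.

How far have the two forming bonds come at that saddle point? At the transition state the two forming bonds stand, on average, at 30% of their change in bond order; under 40% counts as early and over 60% as late, so it is early; the per cent of the stretch measures something else, the place on the way. For this case, along the path the bonds change in one stage.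

Return now to C6-C9 and O8-C3, and read them again: at 76% of the stretch of the path in which the bonds change, the electronic energy at B3LYP-D3(BJ)/def2-SVP in the gas phase is 5.2 kcal/mol below the complex of the two partners, with C6-C9 at 1.73 Å (bond order 0.84), O8-C3 at 1.87 Å (0.70). From the point at 76% of that stretch the energy has 31.0 kcal/mol yet to fall to the minimum at the product end of the path. The calculation arrives at a -36.2 kcal/mol reaction energy in electronic energy between the minima at the two ends of the path at B3LYP-D3(BJ)/def2-SVP in the gas phase. This step's reaction energy is better taken from ωB97M-V/def2-TZVP, which on the same geometries gives -45.2 kcal/mol.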